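`O[CH2:1]O.C=[CH:7][N:2](C)O`

Four atoms, C1, H1, N2 and C7, make up the ring in which the bonds change at the saddle point of `O[CH2:1]O.C=[CH:7][N:2](C)O>>C=[CH:7][CH:1](O)O.C[NH:2]O`. A class here gathers steps in which the same bonds change; in this step a carbon-carbon bond forms, a hydrogen-nitrogen bond forms, a carbon-hydrogen bond breaks and a carbon-nitrogen bond breaks; its fellow members are steps that start from two molecules, from a public data set, recomputed here. In the steps of one class the same bonds change and the same ones share an atom; the members have at most 10 non-hydrogen atoms.

Methanediol is one of the two molecules: its only carbon, C1, bears two hydroxyl groups and two hydrogen atoms, and H1 is one of these hydrogens. C1 thus has four single bonds. The other molecule is a substituted hydroxylamine whose nitrogen, N2, carries a hydroxyl group, a methyl group and a vinyl group through three single bonds. The vinyl group is attached through C7, which bears one hydrogen atom and is doubly bonded to a terminal methylene carbon. Neither molecule carries a formal charge. One bond to be broken lies in each molecule: the C1-H1 bond breaks in methanediol, and the N2-C7 bond breaks in the hydroxylamine. The C1-C7 bond forms between the two carbons, and the H1-N2 bond forms between the hydrogen and the nitrogen. In the products, C1 bears the vinyl group through the new bond to C7, and N2 bears the former H1.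

In this class two molecules meet at the saddle point; level, geometries and harmonic frequencies: B3LYP-D3(BJ)/def2-SVP, gas phase; both barriers count from the separated molecules. Vibrations keep half a quantum each even at absolute zero: the zero-point energy; its change on the way to the saddle point goes into the barrier. This step's barrier is 61.8 kcal/mol in electronic energy and 61.3 kcal/mol with zero-point energy: a correction of -0.5 kcal/mol. Four in five of 130 counted steps of the class show a correction from -2.6 kcal/mol to -0.4 kcal/mol, median -1.6 kcal/mol; this step's correction lies inside that range. A margin of 1.2 kcal/mol around the electronic barrier less 1.6 kcal/mol took in at least four in five of these steps: keep it for a further step. Here: 61.8 kcal/mol less 1.6 kcal/mol leaves 60.2 kcal/mol, against 61.3 kcal/mol computed: 1.1 kcal/mol apart, inside the margin.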